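`Clc1ccc([CH:7]=[N+:2]=[N-:6])cc1.FC(F)(F)[C:5]#[CH:4]`

Which bonds have to be made and which broken, at C7-C5, at N6-C4 and anywhere else, in the step `Clc1ccc([CH:7]=[N+:2]=[N-:6])cc1.FC(F)(F)[C:5]#[CH:4]>>FC(F)(F)[C:5]1=[CH:4][N:6]=[N:2][C@H:7]1c1ccc(Cl)cc1`?

The step drawn here, read from left to right, is a 1,3-dipolar cycloaddition of a diazo compound to an alkyne.

Let us look at the left side of the arrow. The diazo compound holds a chain of three atoms, C7, N2 and N6, with a positive formal charge on N2 and a negative formal charge on N6. C7 carries one hydrogen and a benzene ring, and that ring has a chlorine at the position opposite C7. Its partner is a terminal alkyne with three carbons in its chain. C4 carries a hydrogen, C5 carries the trifluoromethyl group, and a triple bond joins C4 and C5.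

Now for the right side. The product is one molecule, a ring of five atoms with no formal charges. The new bond C7-C5 joins the carbon with the chlorophenyl ring to the carbon with the trifluoromethyl group. The new bond N6-C4 joins the end nitrogen of the diazo chain to the alkyne carbon with the hydrogen. Those are the two bonds that form, and no atom leaves its partner, which answers the part of your question about breaking. What the old bonds lose is multiplicity: C7-N2 drops to a single bond, and C5-C4, drawn triple on the left, is drawn double on the right. C7 ends up with four different neighbours, namely its hydrogen, the chlorophenyl ring, N2 and C5, and the product is drawn with one defined configuration there.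

Electronic energies in the gas phase are used throughout; one set of geometries, optimised at B3LYP-D3(BJ)/def2-SVP, serves both levels; reaction energies are differences between the separate, relaxed molecules of the two sides.

From M06-2X/def2-TZVP to ωB97M-V/def2-TZVP this step's reaction energy goes from -51.7 kcal/mol to -57.4 kcal/mol: a shift of -5.7 kcal/mol.

Over 479 counted steps of this class, the median shift is -5.3 kcal/mol, with eight of ten between -6.2 kcal/mol and -4.4 kcal/mol; this step, one of those counted, lies inside that span.

For a further step of this class, the class's rule gives that step's reaction energy at ωB97M-V/def2-TZVP as the one at M06-2X/def2-TZVP less 5.3 kcal/mol, give or take 0.9 kcal/mol (how far that span reaches from its median); what the margin covers is the shift's spread among the counted steps, not the error of either level.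

Applied to this step, the rule turns -51.7 kcal/mol into -57.0 kcal/mol (less 5.3 kcal/mol), where ωB97M-V/def2-TZVP gives -57.4 kcal/mol; the difference, 0.4 kcal/mol, is inside the margin.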